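The bonds to be made and broken are read off the step as drawn: `Clc1ccc(/[N:3]=[CH:4]/[CH:5]=[N+:1]=[N-:8])cc1>>Clc1ccc(-[n:3]2[n:8][n:1][cH:5][cH:4]2)cc1`. The step drawn here, read from left to right, is a ring closure of an alpha-diazoimine to a 1,2,3-triazole. One bond has to be made, N3-N8, and the drawing shows no bond between two atoms that is broken outright. The reactant is an open chain. A para-chlorophenyl group sits on N3, and N3 is double-bonded to C4. C4 carries one hydrogen and is singly bonded to C5, which also carries one hydrogen and is double-bonded to N1. N1 bears a formal positive charge and is double-bonded to N8, the end of the chain, which bears a formal negative charge. The product is an uncharged five-membered ring made of N3, N8, N1, C5 and C4, with its three nitrogen atoms in a row. The new N3-N8 bond closes this ring and joins the two ends of the chain. N3-C4 and C5-N1 drop to single bonds, and C4-C5 rises to a double bond. In the product, N3 has three neighbours: the para-chlorophenyl group, C4 and N8. N8 has two neighbours, N3 and N1.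

One set of geometries, optimised at B3LYP-D3(BJ)/def2-SVP, serves both levels; the energies are electronic, in the gas phase; reaction energies are differences between the reactant and the product, each at its lowest located minimum. For this step the calculation gives a reaction energy of -20.2 kcal/mol at M06-2X/def2-TZVP and of -22.5 kcal/mol at ωB97M-V/def2-TZVP: the reaction energy shifts by -2.3 kcal/mol. In this class, with 92 steps counted, the same change of level shifts the reaction energy by -2.4 kcal/mol in the median, by -2.9 kcal/mol to -1.8 kcal/mol in eight of ten; this step, one of those counted, lies inside that span. As to a further step of the class, the estimate of the reaction energy at ωB97M-V/def2-TZVP is the value at M06-2X/def2-TZVP less 2.4 kcal/mol; 0.6 kcal/mol is the margin, as far as that span reaches from the median; what the margin covers is the shift's spread among the counted steps, not the error of either level. For this step the rule yields -20.2 kcal/mol less 2.4 kcal/mol, that is -22.6 kcal/mol; at ωB97M-V/def2-TZVP the calculation gives -22.5 kcal/mol, a gap of 0.1 kcal/mol, inside the margin.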